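`COC(=O)[C:4]1=[CH:9][C@@H:3]2[C@@H](C3CC3)C[C@H:2]1[O:8][C:1]2=O`

Student: How far along its path does the saddle point lie when this bicyclic lactone gives up carbon dioxide, and does this step go with its class?

Tutor: Begin with the bonds C3-C1 and C2-O8, in the reaction as drawn: `COC(=O)[C:4]1=[CH:9][C@@H:3]2[C@@H](C3CC3)C[C@H:2]1[O:8][C:1]2=O>>COC(=O)[C:4]1=[CH:2]C[C@H](C2CC2)[CH:3]=[CH:9]1.O=[C:1]=[O:8]`. Both of them break, in the same step.

As drawn, from left to right, this step is a retro-Diels-Alder loss of carbon dioxide from the bicyclic adduct of a 2-pyrone and an alkene.

Let us walk through the reactant atom by atom. C4 carries the methyl ester group and is double-bonded to C9. C9 carries one hydrogen and is joined to C3. C3 is a bridgehead, bonded to C9, to C1 and to an unlabelled carbon that carries the cyclopropyl group. That carbon is joined through a methylene group to C2, the other bridgehead, and C2 is bonded to C4 and to O8. O8 is joined to C1, and C1 is the carbonyl carbon of the lactone, bonded on its other side to C3.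

Counted round the carbons alone, the reactant has a six-membered ring. The lactone is a bridge of two atoms spanning that ring from one bridgehead to the other.

Now follow the electrons round the drawn structures. C3-C1 breaks and C2-O8 breaks, and the bridge leaves as carbon dioxide, in which O8-C1 rises to a double bond. In the ring that stays behind, C3-C9 rises to a double bond, C4-C2 rises to a double bond, and C9-C4 drops to a single bond. The second product is therefore a six-membered ring holding a diene, with C2 and C3 as its two ends and C4 and C9 as its inner carbons.

Next, look at what stands at the reacting atoms. The ester group sits on C4, an inner carbon of the new diene. C9 carries only its hydrogen, and C2 and C3 carry one hydrogen each. The methylene group stands next to C2, and the carbon with the cyclopropyl group stands next to C3. The reactant has three stereocentres as drawn, at C2, at C3 and at the cyclopropyl carbon, and the product keeps the cyclopropyl carbon as its one stereocentre.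

Counted from the minimum at the reactant end of the path, the energies are electronic, at B3LYP-D3(BJ)/def2-SVP in the gas phase; how far a bond has come is measured by the share made of its change in Wiberg bond order from end to end of the path. The barrier comes to 32.0 kcal/mol, the reaction energy to -6.6 kcal/mol. The saddle point in numbers: C3-C1 1.82 Å (bond order 0.55) and C2-O8 2.16 Å (bond order 0.27). At the saddle point the two breaking bonds have come 55% of their way on the mean; its class, 246 steps computed alike, has a median of 54%, with eight of ten from 53% to 55%: this step lies at the upper edge of that span, within a point of its end. Up to a reaction energy of -9.5 kcal/mol, their median, these steps make up the more downhill half, with saddle points at a median of 54%; the other half at 54%: within a point of each other: in this class the two halves do not part; this step is of the less downhill half. Three classes computed alike, in the order of their median reaction energies, each with that median and with the median of how far the bonds have come at its saddle points: an oxidation of a sulfide or thiophene at sulfur by a peracid, 80 steps: -41.9 kcal/mol, 26%; this step's class, 246 steps: -9.5 kcal/mol, 54%; a 1,3-dipolar cycloaddition of a nitrone to a carbonyl group, 35 steps: -6.6 kcal/mol, 47%. Over the steps of this step's class the bond in C3-C1's place is the further along at the saddle point in 0 of every 100, the one in C2-O8's place in 100; in 0 the two are level or no call can be made; in this step C2-O8 is the further along. A next step of this step's class has one point to allow for around the class's median: eight of ten or more of its steps keep within that. At ωB97M-V/def2-TZVP the median reaction energy for this step's class would be about -6 kcal/mol in place of -9.5 kcal/mol. At ωB97M-V/def2-TZVP the median reaction energy for the oxidation of a sulfide or thiophene at sulfur by a peracid would be about -52 kcal/mol in place of -41.9 kcal/mol. At ωB97M-V/def2-TZVP the median reaction energy for the 1,3-dipolar cycloaddition of a nitrone to a carbonyl group would be about -14 kcal/mol in place of -6.6 kcal/mol.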